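The forecaster thought first of the two ends of the diazo unit in `C[CH:5]=[N+:1]=[N-:4].C/[CH:3]=[CH:7]/C1CCC1>>C[C@@H:5]1[N:1]=[N:4][C@H:7](C2CCC2)[C@H:3]1C`. It reasoned that the carbon end C5 would be the softer and more nucleophilic terminus. It expected C5-C3 to form ahead of N4-C7.

What has to change between the two sides? The step drawn here, read from left to right, is a 1,3-dipolar cycloaddition of a diazo compound to an alkene. Partner A is `C[CH:5]=[N+:1]=[N-:4]`, which bears N1, N4 and C5, and partner B is `C/[CH:3]=[CH:7]/C1CCC1`, which bears C3 and C7. In the drawing, C5 carries a methyl group and ends the diazo unit. On the other side, C3 bears a methyl group and C7 bears a cyclobutyl ring, and these two carbons are joined by a trans double bond. Two bonds form, C5-C3 and N4-C7, while C5-N1 and C3-C7 each drop to a single bond. The drawn product holds a ring of five atoms with a nitrogen-nitrogen double bond in it.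

How high should the climb be? The forecaster judged partner B an unactivated alkene with two weak donors. It reasoned that such an alkene would be a poor partner for a nucleophilic dipole. It argued that the barrier would depend on the distortion of the dipole more than on any strong orbital interaction. From this it guessed a figure for the barrier.

What should the transition state look like? The forecaster expected C5-C3 to be the shorter of the two forming bonds, and it guessed a length for each. It concluded that the position would be early, with both bonds still long.

Does the calculation locate one saddle point between the two sides? The optimised structure has a single imaginary frequency of 455i cm-1, and along the path the bonds change in one stage.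

How far apart do the reacting atoms stand there? On the carbon side the calculation places C5-C3 at 2.23 Å at the transition state. The forecast of 2.22 Å for C5-C3 is 0.01 Å shorter than the calculated value and counts as a hit. The nitrogen end of the dipole comes with N4-C7 at 2.33 Å. The forecast of 2.50 Å for N4-C7 is 0.17 Å longer than the calculated value. For comparison, the finished ring has C5-C3 at 1.55 Å at the product end of the path and N4-C7 at 1.49 Å.

Which motion carries the system across the saddle point? In the imaginary mode, C5-C3 makes up 65% of the stretching of the two forming bonds in the imaginary mode, and N4-C7 makes up 35% of the stretching of the two forming bonds in the imaginary mode.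

How much bonding has developed at that point? By bond order is meant the Wiberg bond order in the IAO basis, by charge the IAO charge, at B3LYP-D3(BJ)/def2-SVP. The two new contacts carry a C5-C3 bond order of 0.34 at the transition state and an N4-C7 bond order of 0.28. The bonds of the two partners stand at a C5-N1 bond order of 1.28, a C3-C7 bond order of 1.56 and an N1-N4 bond order of 2.26. Measured along the way to the product, C5-C3 has covered 35% of the way to its product bond order, and N4-C7 has covered 29% of the way to its product bond order. The two forming bonds have made 32% of their change in bond order on average, and the structure has a synchronicity of 0.90 at the transition state. The blind forecast that the transition state would be early holds: the saddle point is early.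

Does charge pass between the partners on the way up? Partner A has given up 0.07 e of charge at the transition state, and partner B has taken up 0.07 e of charge at the transition state. At the carbon terminus the path opens with a charge of -0.23 e on C5 at the reactant end of the path and arrives at a charge of -0.12 e on C5 at the transition state. The nitrogen terminus opens with a charge of -0.17 e on N4 at the reactant end of the path and arrives at a charge of -0.12 e on N4 at the transition state.

Where do the frontier orbitals lie? Partner A has the HOMO of partner A at -5.7 eV at B3LYP-D3(BJ)/def2-SVP and the LUMO of partner A at -1.2 eV at B3LYP-D3(BJ)/def2-SVP. Partner B has the HOMO of partner B at -6.5 eV at B3LYP-D3(BJ)/def2-SVP and the LUMO of partner B at 0.5 eV at B3LYP-D3(BJ)/def2-SVP. Of the two possible pairings, the gap from the HOMO of partner B to the LUMO of partner A at B3LYP-D3(BJ)/def2-SVP, 5.3 eV, is smaller than the gap from the HOMO of partner A to the LUMO of partner B at B3LYP-D3(BJ)/def2-SVP, 6.2 eV.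

What remains is the energy. The level is ωB97M-V/def2-TZVP//B3LYP-D3(BJ)/def2-SVP in the gas phase, the energies are given in electronic energy and a barrier is counted from the complex of the two partners, unless something else is named. Across the whole step the calculation finds a reaction energy that comes to -37.5 kcal/mol between the minima at the two ends of the path, in electronic energy at ωB97M-V/def2-TZVP//B3LYP-D3(BJ)/def2-SVP in the gas phase.

Does a surrounding medium change the climb? Going from the gas phase to the SMD (solvation model based on density) continuum model of acetonitrile at B3LYP-D3(BJ)/def2-SVP, in electronic energy, moves the barrier, counted from the separated molecules, by 0.3 kcal/mol: the two values count as about the same. For the other polarity, going from the gas phase to the SMD (solvation model based on density) continuum model of toluene at B3LYP-D3(BJ)/def2-SVP, in electronic energy, moves the barrier, counted from the separated molecules, by 0.5 kcal/mol: the two values count as about the same.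

And how high is the barrier itself? Keeping the structures of the saddle point and of the minima on both sides as B3LYP-D3(BJ)/def2-SVP gave them, the barrier in electronic energy above the complex of the two partners in the gas phase is 17.4 kcal/mol at B3LYP-D3(BJ)/def2-SVP, 16.3 kcal/mol at B3LYP-D3(BJ)/6-31G(d), 18.7 kcal/mol at B3LYP-D3(BJ)/def2-TZVP, 21.8 kcal/mol at ωB97X-D/def2-TZVP and 19.6 kcal/mol at ωB97M-V/def2-TZVP. The blind forecast of 18.0 kcal/mol for the barrier in electronic energy above the complex of the two partners at ωB97M-V/def2-TZVP//B3LYP-D3(BJ)/def2-SVP in the gas phase lies 1.6 kcal/mol under the calculated value and counts as a hit.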